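`CCC(=O)c1cccc[c:3]1[O:9]/[C:7](C)=[N:8]/C>>CCC(=O)c1cccc[c:3]1[N:8](C)[C:7](C)=[O:9]`

`C/[N:8]=[C:7](\C)[O:9][c:3]1ccccc1[N+](=O)[O-]>>C[N:8]([C:7](C)=[O:9])[c:3]1ccccc1[N+](=O)[O-]`

One class holds both reactions shown: taken from left to right as drawn, either one is a Chapman rearrangement.

Replace the propanoyl group on the ring with a nitro group and the propanoyl member turns into the nitro member: that is the single change between the two structures. Left-hand side, both members: the aryl ring is tied through C3 to O9, O9 is bonded to C7, and C7 has a double bond to N8. C7 carries a methyl group, and N8 carries one of its own. This is an aryl imidate, with O9 as the link to the ring. Right-hand side, both members: the ring is tied through C3 to N8, and N8 is bonded to C7, which has a double bond to O9. This is a tertiary amide, with N8 as the link to the ring. Bond changes, once for both: C3-N8 is the new bond, and C3-O9 is lost. C7-N8 drops to a single bond, and O9-C7 rises to a double bond. Now the changed group. In the propanoyl member its carbonyl carbon is bonded to the ring carbon next to C3; in the nitro member the group's nitrogen is bonded to that same ring carbon. On the left-hand side the group stands next to the carbon bearing O9, on the right-hand side next to the carbon bearing N8.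

The structures of reactants and products were optimised once, in the gas phase, and both media use them; a difference of 1.0 kcal/mol or less is too close to call; above that, the lower reaction energy is the more negative or less positive one; the reaction energies compared are electronic ones, from the single level B3LYP-D3(BJ)/def2-SVP; right-hand side less left-hand side, taken between the reactant and the product, each at its lowest located minimum: that is either member's reaction energy.

Taken in the gas phase, the reaction energy is -19.5 kcal/mol in the propanoyl member's case and -17.7 kcal/mol in the nitro member's; the difference comes to 1.8 kcal/mol, and the lower value belongs to the propanoyl member.

The reaction energies in a conductor-like polarizable continuum model of toluene are -20.2 kcal/mol (the propanoyl member) and -19.1 kcal/mol (the nitro member); the propanoyl member's reaction energy is the lower of the two, by 1.1 kcal/mol.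

The difference, the nitro member's reaction energy less the propanoyl member's, is what a formal exchange would cost or give: the nitro member's reaction forwards together with the propanoyl member's backwards.

On going from the gas phase to the conductor-like model of toluene the reaction energy of the propanoyl member shifts by -0.7 kcal/mol, the one of the nitro member by -1.4 kcal/mol; that takes the difference from +1.8 kcal/mol to +1.1 kcal/mol: a change of 0.7 kcal/mol.

From 132 reactions of this class 178 pairs were formed and counted: 0.2 kcal/mol is the median size of a difference's change, 0.7 kcal/mol that of a reaction energy's shift; in eight pairs out of ten the change is 0.5 kcal/mol or less; for the 67 pairs that can be ranked in the gas phase, the ranking in the conductor-like model of toluene is the same in 53, reversed in none and too close to call in 14; the pairs counted for the class include this pair.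

If a pair is a new one of this class, the difference in the conductor-like model of toluene can be put equal to the one in the gas phase, a rule that is off by 0.5 kcal/mol or less eight times out of ten; the lower member stays the lower in 53 of 67 pairs that can be ranked; one reaction energy alone shifts by 0.7 kcal/mol in the median, at least double the 0.2 kcal/mol of a difference; the counts compare one setting with the other and give no verdict on the continuum model.

This pair's own difference changes by 0.7 kcal/mol between the two settings, outside the rule's 0.5 kcal/mol; in the gas phase as in the conductor-like model of toluene, the lower reaction energy belongs to the propanoyl member.

How often such an estimate holds was counted on some computed cases of the class; for further cases it may hold less often.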